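Two bonds have to break in `CC(C)(C)O[C:4]1=[C:2](Cl)[C:6](=[O:9])[C:10](=[O:8])[O:7]1>>CC(C)(C)O[C:4]([C:2](Cl)=[C:6]=[O:9])=[O:7].[C-:10]#[O+:8]`: O7-C10 and C10-C6. No bond has to be made between atoms that start apart; the other changes are changes of bond order among atoms already joined.

Which atoms are these in the reactant? `CC(C)(C)O[C:4]1=[C:2](Cl)[C:6](=[O:9])[C:10](=[O:8])[O:7]1` is a five-membered ring built from C4, C2, C6, C10 and O7. C4 carries a tert-butoxy group and stands in a double bond to C2, which carries chlorine. C6 and C10 are neighbouring carbonyl carbons, with O9 on C6 and O8 on C10. O7 bridges C10 and C4.

What leaves? Both breaking bonds meet at C10, so C10 departs with O8 as its one partner. This pair is carbon monoxide, `[C-:10]#[O+:8]`, and C10-O8 rises to a triple bond.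

What remains of the ring? With C10 gone the ring is open, and a chain of C4, C2 and C6 is left, with O7 on one end and O9 on the other. O7 now has one carbon partner, C4, and O7-C4 rises to a double bond. C4 is thereby the carbonyl carbon of an ester, still bearing the tert-butoxy group. C2-C4 drops to a single bond. C6 now has C2 and O9 as its neighbours, and C6-C2 rises to a double bond. C2, C6 and O9 make up a ketene, with chlorine and the ester group on C2. The organic product is `CC(C)(C)OC(=O)C(Cl)=C=O`.

How high is the saddle point between the ring and these two products?

Energies are electronic, at B3LYP-D3(BJ)/def2-SVP; the barrier is counted from the minimum at the reactant end of the path; each number in a solvent rests on single points at the gas-phase geometries and is set against the gas phase; 0.5 kcal/mol or less counts as about the same. For this step the calculation finds a barrier of 21.5 kcal/mol in the gas phase. The conductor-like model raises the barrier by 4.3 kcal/mol in acetonitrile and raises it by 2.3 kcal/mol in toluene. SMD raises the barrier by 5.5 kcal/mol in acetonitrile and raises it by 3.3 kcal/mol in toluene. The two continuum models part most for acetonitrile: SMD gives a barrier 1.2 kcal/mol higher than the conductor-like model.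

The charges are IAO charges. The labelled atoms are the ring atoms C4, C2, C6, C10 and O7 and the carbonyl oxygens O8 and O9; at them O7-C10 and C10-C6 break, O7-C4 rises to a double bond, C10-O8 rises to a triple bond, C6-C2 rises to a double bond and C2-C4 drops to a single bond. Signs aside, the labelled atoms bear about as much charge at the transition state as at the reactant end of the path. In every 100 steps computed alike whose labelled atoms bear about as much charge, signs aside, at the transition state, acetonitrile in the conductor-like model lowers the barrier in 48, raises it in 17 and leaves it about the same in 35: this step belongs to the 17 with the higher barrier; in SMD acetonitrile raises this step's barrier.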